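How high is the barrier for the ring closure `O=Cc1ccc[n:9][c:3]1[N:5]=[N+:4]=[N-:1]>>O=Cc1ccc[n:9]2[n:1][n:4][n:5][c:3]12`, and how far does that number shift from one set of surroundings to another?

Start with the bonds. One bond has to be made, N9-N1, and none has to break. Further bonds change their character: C3-N5, a single bond as drawn in the reactant, gains double-bond character, and N5-N4 and N4-N1, drawn double in the reactant, become aromatic bonds of the new ring.

Now read the reactant atom by atom. It has a six-membered ring of five carbons and one nitrogen, N9. C3 is the ring carbon bonded to N9, and it carries a chain of three nitrogens: N5 is bonded to C3, N4 is the central atom of the chain, and N1 is its free end. As drawn, N4 bears a formal positive charge and N1 a formal negative one. The ring carbon on the other side of C3 carries the formyl group, and that group is drawn the same on both sides of the arrow.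

Next, trace the way from N1 back to N9 through the bonds that already exist: N1 to N4, N4 to N5, N5 to C3, C3 to N9. That makes four bonds, so linking the two ends closes a ring of five atoms, four of them nitrogen and one carbon. The new ring shares the atoms N9 and C3 with the six-membered ring, which keeps all six of its atoms. In the product N1 has two ring neighbours, N4 and N9, while N9 is bonded to three atoms: its two neighbours from the reactant and N1. N5 keeps its two neighbours, C3 and N4. Nothing leaves and no hydrogen moves, so the product is an isomer of the reactant, and its drawing carries no formal charges.

What remains is the height of the saddle point between these two structures.

Energies are electronic, at B3LYP-D3(BJ)/def2-SVP; the barrier is counted from the minimum at the reactant end of the path; each number in a solvent rests on single points at the gas-phase geometries and is set against the gas phase; 0.5 kcal/mol or less counts as about the same. For this ring closure the calculation gives a barrier of 20.4 kcal/mol in the gas phase. The conductor-like model lowers the barrier by 1.2 kcal/mol in acetonitrile and lowers it by 0.6 kcal/mol in toluene. SMD lowers the barrier by 2.0 kcal/mol in acetonitrile and lowers it by 1.3 kcal/mol in toluene. Between the conductor-like model and SMD the barrier differs most for acetonitrile: by 0.8 kcal/mol, SMD's being the lower. By charge is meant the IAO charge. The labelled atoms are N9 in the six-membered ring, its neighbour C3, and the chain nitrogens N5, N4 and N1, and the bonds that change at them are N9-N1, C3-N5, N5-N4 and N4-N1. The labelled atoms bear 0.36 e less charge, whatever its sign, at the transition state than at the reactant end of the path. In every 100 steps computed alike whose labelled atoms bear over 0.10 e less charge, signs aside, at the transition state, acetonitrile in the conductor-like model lowers the barrier in 31, raises it in 32 and leaves it about the same in 37: this step belongs to the 31 with the lower barrier; in SMD acetonitrile lowers this step's barrier.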